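Let us put the first reaction on the board: `Clc1ccc([N:9]=[N+:4]=[N-:6])cc1.O=C(C(F)(F)F)[CH:3]=[CH2:5]>>O=C(C(F)(F)F)[C@H:3]1[N:6]=[N:4][N:9](c2ccc(Cl)cc2)[CH2:5]1`. The azide `[N-:6]=[N+:4]=[N:9]c1ccc(Cl)cc1` carries a para-chlorophenyl group on N9, and N6 is its far end. The alkene `[CH2:5]=[CH:3]C(=O)C(F)(F)F` has a bare methylene end at C5 and a trifluoroacetyl group on C3. Two bonds form, N9-C5 and N6-C3, and a ring of five atoms closes. C5-C3 drops to a single bond, and so does N9-N4. Now we make our one change. The second alkene, `[CH2:5]=[CH:3]C`, has a methyl group on C3, and the same azide adds in the same sense. The group we vary therefore sits directly on an atom that gains a bond.

What would one expect from the structures alone? The forecaster reasoned that the methyl group would assist neither pairing of frontier orbitals between alkene and azide. The forecaster reasoned that the carbonyl next to the double bond would pull the alkene's empty orbital down, with the trifluoromethyl group adding to that pull. That should shrink the gap to the azide's filled orbital and let N9 attack C5 readily. The forecaster expected the trifluoroacetyl member to have the clearly lower barrier. It also guessed a figure for the gap between the two.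

One note for the board: the setting, unless another is named: electronic energy, ωB97M-V/def2-TZVP//B3LYP-D3(BJ)/def2-SVP, the gas phase, with a barrier measured from the separated molecules. The blind forecast that the trifluoroacetyl member would have the lower barrier holds: the barrier in electronic energy above the separated molecules at ωB97M-V/def2-TZVP//B3LYP-D3(BJ)/def2-SVP in the gas phase for the methyl member, 20.0 kcal/mol, is higher than that for the trifluoroacetyl member, 14.3 kcal/mol. As for the size of the gap, the blind forecast of 6.0 kcal/mol for the gap by which the trifluoroacetyl member would lie below the other, both barriers taken in electronic energy above the separated molecules at ωB97M-V/def2-TZVP//B3LYP-D3(BJ)/def2-SVP in the gas phase, came out 0.3 kcal/mol too large, which counts as a hit. Set side by side, the barrier in electronic energy above the separated molecules at ωB97M-V/def2-TZVP//B3LYP-D3(BJ)/def2-SVP in the gas phase of the trifluoroacetyl member lies 5.7 kcal/mol below that of the methyl member.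

Now the two transition states, taken one bond at a time. For bond orders we agree on one convention: the bond orders are of Wiberg's kind, in the IAO basis, at B3LYP-D3(BJ)/def2-SVP. At each new bond we ask the same two things: how long it is, and how far it has come.

We begin at the atom that carries the group we changed. N6-C3 at the transition state of the methyl member, 2.12 Å, is shorter than that bond at the transition state of the trifluoroacetyl member, 2.27 Å, and the share of its change in bond order that N6-C3 has made at the transition state of the trifluoroacetyl member, 30%, is smaller than that at the transition state of the methyl member, 37%. Then we cross to the methylene end. N9-C5 at the transition state of the trifluoroacetyl member, 2.00 Å, is shorter than that bond at the transition state of the methyl member, 2.17 Å, and the share of its change in bond order that N9-C5 has made at the transition state of the methyl member, 32%, is smaller than that at the transition state of the trifluoroacetyl member, 43%.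

Now we read each member across its own two new bonds. N6-C3 at the transition state of the methyl member, 2.12 Å, is shorter than N9-C5, 2.17 Å, while N6-C3 at the transition state of the trifluoroacetyl member, 2.27 Å, is longer than N9-C5, 2.00 Å. Stepping back to the whole path, the transition state is early in both members.

Where does each reaction end up? The reaction energy in electronic energy between the separate, relaxed molecules of the two sides at ωB97M-V/def2-TZVP//B3LYP-D3(BJ)/def2-SVP in the gas phase for the methyl member, -31.7 kcal/mol, is lower than that for the trifluoroacetyl member, -26.8 kcal/mol.

Does the N6-C3 distance at the transition state go along with the barrier here?

In this pair the lower barrier in electronic energy above the separated molecules at ωB97M-V/def2-TZVP//B3LYP-D3(BJ)/def2-SVP in the gas phase goes with the longer N6-C3 distance at the transition state.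

One more pair of barriers remains for the board. The barrier in electronic energy above the separated molecules at B3LYP-D3(BJ)/def2-SVP in the gas phase for the methyl member, 13.8 kcal/mol, is higher than that for the trifluoroacetyl member, 8.6 kcal/mol.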